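Question: for the rearrangement `O=[C:6]1C[C:9](O)=[N:4][O:3]1>>O=[C:6]1C[C:9]2(O)[N:4]1[O:3]2`, how do the bonds change along the path, where does the transition state lie, and how high is the barrier?

Start with the reactant `O=[C:6]1C[C:9](O)=[N:4][O:3]1` as drawn. It is a ring of five atoms. C6 bears an exocyclic carbonyl oxygen and is joined to the ring oxygen O3 and to a methylene group. The methylene group leads on to C9, which carries a hydroxyl group and is doubly bonded to N4. N4 is in turn bonded to O3. In the product `O=[C:6]1C[C:9]2(O)[O:3][N:4]12` the same atoms make up two small rings that share the C9-N4 edge. One ring holds C6, the methylene carbon, C9 and N4. The other holds C9, N4 and O3. To get there, C6-N4 forms, C9-O3 forms, and C6-O3 breaks. C9-N4 drops to a single bond. The bond between N4 and O3 is drawn on both sides of the arrow. The reacting atoms C6, O3, C9 and N4 form a ring of four atoms at the transition state.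

What would one expect from the structures alone? The forecaster reasoned that the carbonyl carbon C6 would be attacked by the lone pair of N4 as the opening event. It reasoned that addition to a carbonyl should run ahead of the departure of the group attached to it, so that C6-N4 would change before C6-O3. The forecaster pictured C9 as able to accept O3 only once the ring oxygen had been released. It therefore expected two recognizable stages through one saddle: the nitrogen attack, then the oxygen migration. The forecaster judged that the product should lie high above the reactant, and it concluded that the transition state would be late. The forecaster thought that the barrier should exceed this energy difference plus the cost of making the two small rings.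

Now the calculation, with two conventions settled beforehand. For the energies, what follows is electronic energy at B3LYP-D3(BJ)/def2-SVP in the gas phase wherever nothing else is named, with each barrier counted from the minimum at the reactant end of the path. For the bonds, by bond order is meant the Wiberg bond order in the IAO basis, by charge the IAO charge.

The place to look on the reactant side of the path is the gap between C9 and O3, set against the two bonds at C6: at 27% of the stretch of the path in which the bonds change the electronic energy at B3LYP-D3(BJ)/def2-SVP in the gas phase is 76.9 kcal/mol above the minimum at the reactant end of the path, with C6-N4 at 2.21 Å (bond order 0.09), C9-O3 at 1.73 Å (0.43), C6-O3 at 1.44 Å (0.85).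

Next, look at the same three contacts at the top of the profile: at 56% of that stretch the energy is 84.7 kcal/mol, with C6-N4 at 1.96 Å (bond order 0.36), C9-O3 at 1.54 Å (0.69), C6-O3 at 1.66 Å (0.54).

Which bond moves when? In the computed sequence, along the path C9-O3 changes before C6-O3, and along the path C6-N4 lags behind C9-O3. The guesses that C9 would accept O3 only after its release from C6, and that the nitrogen attack would be the opening event, therefore do not hold. Concerning the two bonds at C6, the blind forecast that C6-N4 would change before C6-O3 along the path has the bond orders leaning against it: measured against a full single bond, they put the breaking of C6-O3 slightly ahead, though not by enough on every measure for a firm call. On the number of stages, the forecast that the path would run in two stages does not hold: along the path the bonds change in one stage.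

Where does the saddle lie? The forecast that the transition state would be late does not hold: judged by how far the bond changes have come, the transition state is central.

How high is it? The path itself has an 84.7 kcal/mol barrier in electronic energy above the minimum at the reactant end of the path at B3LYP-D3(BJ)/def2-SVP in the gas phase. A single-point energy on the same geometries yields an 80.7 kcal/mol barrier in electronic energy above the minimum at the reactant end of the path at ωB97M-V/def2-TZVP//B3LYP-D3(BJ)/def2-SVP in the gas phase. As to the height, the blind forecast of 60.0 kcal/mol for the barrier in electronic energy above the minimum at the reactant end of the path at B3LYP-D3(BJ)/def2-SVP in the gas phase lies 24.7 kcal/mol under the calculated value.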